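`CN(C)C(=O)[CH:4]=[N+:6]=[N-:1].C[C:8]([N+](=O)[O-])=[CH2:5]`

Two bonds have to be made: C4-C5 forms and N1-C8 forms. No bond is marked as breaking. The partners are `CN(C)C(=O)[CH:4]=[N+:6]=[N-:1]` and `C[C:8]([N+](=O)[O-])=[CH2:5]`, and the ring compound that results is `CN(C)C(=O)[C@H:4]1[N:6]=[N:1][C@@:8](C)([N+](=O)[O-])[CH2:5]1`.

What do the drawn structures say about the atoms involved? C4 bears the dimethylamide carbonyl group and one hydrogen. It is joined to N6, and N6 to the terminal N1. In the other molecule C8 bears a methyl group and the nitro group, while C5 is the methylene end.

What happens to the bonds already present? C4-N6 drops to a single bond, and C5-C8 drops to a single bond as well. The product as drawn holds a ring of five members with a double bond between the two nitrogen atoms.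

What shape does the saddle point have? There the reacting atoms C4, N6, N1, C8 and C5 form a ring of five atoms, with the amide carbonyl group in the s-trans arrangement relative to the C4-N6 bond. The saddle point and the minima on both sides were optimised at B3LYP-D3(BJ)/def2-SVP in the gas phase. Every other level named below is a single point on those structures.

How high is the barrier, and how does the number differ from one level to another? A convention comes ahead of any energy: unless something else is named, an energy here is an electronic energy at B3LYP-D3(BJ)/def2-SVP in the gas phase, and a barrier is counted from the separated molecules.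

What does it do to keep the same hybrid and take the other basis set, with the dispersion term left out? Set against B3LYP-D3(BJ)/def2-SVP, B3LYP/6-31G(d)//B3LYP-D3(BJ)/def2-SVP raises the barrier, counted from the separated molecules, by 8.2 kcal/mol, both in electronic energy in the gas phase.

And with the dispersion term kept? Set against B3LYP-D3(BJ)/def2-SVP, B3LYP-D3(BJ)/6-31G(d)//B3LYP-D3(BJ)/def2-SVP lowers the barrier, counted from the separated molecules, by 1.5 kcal/mol, both in electronic energy in the gas phase.

What of the next level by name? Set against B3LYP-D3(BJ)/def2-SVP, PBE0-D3(BJ)/def2-TZVP//B3LYP-D3(BJ)/def2-SVP raises the barrier, counted from the separated molecules, by 2.8 kcal/mol, both in electronic energy in the gas phase.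

Two range-separated levels remain. Set against B3LYP-D3(BJ)/def2-SVP, ωB97M-V/def2-TZVP//B3LYP-D3(BJ)/def2-SVP raises the barrier, counted from the separated molecules, by 5.8 kcal/mol, both in electronic energy in the gas phase. For the other of the two, set against B3LYP-D3(BJ)/def2-SVP, ωB97X-D/def2-SVP//B3LYP-D3(BJ)/def2-SVP raises the barrier, counted from the separated molecules, by 4.3 kcal/mol, both in electronic energy in the gas phase.

What are the barriers themselves? The geometry's own level yields a barrier of 7.6 kcal/mol in electronic energy above the separated molecules at B3LYP-D3(BJ)/def2-SVP in the gas phase. The single point that comes next in the same order has a barrier of 15.8 kcal/mol in electronic energy above the separated molecules at B3LYP/6-31G(d)//B3LYP-D3(BJ)/def2-SVP in the gas phase. With the dispersion term kept, the result is a barrier of 6.2 kcal/mol in electronic energy above the separated molecules at B3LYP-D3(BJ)/6-31G(d)//B3LYP-D3(BJ)/def2-SVP in the gas phase. Then comes a barrier of 10.5 kcal/mol in electronic energy above the separated molecules at PBE0-D3(BJ)/def2-TZVP//B3LYP-D3(BJ)/def2-SVP in the gas phase. The two remaining single points give a barrier of 13.4 kcal/mol in electronic energy above the separated molecules at ωB97M-V/def2-TZVP//B3LYP-D3(BJ)/def2-SVP in the gas phase and a barrier of 12.0 kcal/mol in electronic energy above the separated molecules at ωB97X-D/def2-SVP//B3LYP-D3(BJ)/def2-SVP in the gas phase.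

What energy separates the two sides of the step? At the geometry's own level the calculation finds a -27.3 kcal/mol reaction energy in electronic energy between the separate, relaxed molecules of the two sides at B3LYP-D3(BJ)/def2-SVP in the gas phase. The next two values are a -21.0 kcal/mol reaction energy in electronic energy between the separate, relaxed molecules of the two sides at B3LYP/6-31G(d)//B3LYP-D3(BJ)/def2-SVP in the gas phase and a -29.7 kcal/mol reaction energy in electronic energy between the separate, relaxed molecules of the two sides at B3LYP-D3(BJ)/6-31G(d)//B3LYP-D3(BJ)/def2-SVP in the gas phase. After them stands a -29.9 kcal/mol reaction energy in electronic energy between the separate, relaxed molecules of the two sides at PBE0-D3(BJ)/def2-TZVP//B3LYP-D3(BJ)/def2-SVP in the gas phase. The series closes with a -31.0 kcal/mol reaction energy in electronic energy between the separate, relaxed molecules of the two sides at ωB97M-V/def2-TZVP//B3LYP-D3(BJ)/def2-SVP in the gas phase and a -33.3 kcal/mol reaction energy in electronic energy between the separate, relaxed molecules of the two sides at ωB97X-D/def2-SVP//B3LYP-D3(BJ)/def2-SVP in the gas phase.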